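In `CC/[CH:4]=[N+:7](/C)[O-:5].N#CC[C:8]#[CH:9]>>CC[C@@H:4]1[N:7](C)[O:5][C:8](CC#N)=[CH:9]1` two bonds have to be made, C4-C9 and O5-C8, and no pair of atoms has to come apart entirely: C4-N7 drops to a single bond, and C9-C8 drops from a triple to a double bond. One of the two molecules is a nitrone. Its nitrogen, N7, carries a formal positive charge and a methyl group; N7 is double-bonded to C4 and single-bonded to O5, and O5 carries a formal negative charge. C4 bears one hydrogen and an ethyl group. The other molecule is a terminal alkyne. Its end carbon, C9, bears one hydrogen, and its inner carbon, C8, bears a cyanomethyl group: a methylene carbon joined to a cyano group. The product holds a new ring of five atoms, made up of C4, N7, O5, C8 and C9. N7 and O5 now carry no formal charge, and C4 has become a stereocentre with four different neighbours.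

We have computed 55 reactions of this reaction's class ourselves and counted them into a card (a summary in numbers, counted over reactions of one class); as drawn, each of them is a 1,3-dipolar cycloaddition of a nitrone to an alkyne; all of them pair a nitrone with a terminal alkyne; the card takes, of each reaction, the path that bonds the substituted carbon of the alkyne to the oxygen end of the dipole. The level is ωB97M-V/def2-TZVP//B3LYP-D3(BJ)/def2-SVP in the gas phase, the energies are electronic, and a barrier counts from the separated molecules. The card's barriers: median 10.6 kcal/mol; eight in ten from 8.0 kcal/mol to 12.7 kcal/mol. With each member left out in turn, the median of the others misses its barrier by 1.5 kcal/mol on the mean and comes within two kcal/mol for 67% of them. Made without this reaction, the estimate is 10.6 kcal/mol. This reaction's own calculation finds a barrier of 10.5 kcal/mol. Against the card's middle eight tenths this barrier lies inside the span. The estimate stands 0.1 kcal/mol too high, which is smaller than the 1.5 kcal/mol that the card errs by on the mean. At the saddle point, eight of ten of the card's reactions show C4-C9 at 2.13 Å to 2.20 Å; estimate 2.16 Å, calculation 2.20 Å; eight of ten of the card's reactions show O5-C8 at 2.07 Å to 2.24 Å; estimate 2.16 Å, calculation 2.14 Å.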